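On the azide side of `CC(C)[N:6]=[N+:3]=[N-:7].CCO[C:8](C)=[CH2:1]>>CCO[C@@:8]1(C)[N:7]=[N:3][N:6](C(C)C)[CH2:1]1`, N6 carries an isopropyl group, and N7 is the terminal nitrogen, bonded only to N3. On the other partner, C8 carries a methyl group and an ethoxy group, and C1 is a methylene end. N6-C1 and N7-C8 form, C1-C8 and N3-N6 drop to single bonds, and the product `CCO[C@]1(C)CN(C(C)C)N=N1` holds a ring of five atoms. As drawn, from left to right, this step is a 1,3-dipolar cycloaddition of an azide to an alkene.

The forecaster reasoned that the ethoxy oxygen would push electron density onto C1. It expected that push to lower the barrier relative to a plain alkene. The forecaster judged that an alkyl azide would be a dipole of limited activation. The methyl and ethoxy groups on C8 should slow the closure of N7-C8. For the reaction energy, the forecaster reasoned that a carbon-carbon pi bond and the central azide pi system would give way to two single bonds. It expected the azo unit kept in the product to limit the gain. Loss of conjugation between the ethoxy oxygen and the double bond should carry a cost.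

Unless the sentence names something else, read every energy as electronic energy at ωB97M-V/def2-TZVP on geometries from B3LYP-D3(BJ)/def2-SVP in the gas phase and every barrier as measured from the separated molecules. The calculation gives this saddle point a barrier of 26.6 kcal/mol in electronic energy above the separated molecules at ωB97M-V/def2-TZVP//B3LYP-D3(BJ)/def2-SVP in the gas phase. The blind forecast of 16.0 kcal/mol for the barrier in electronic energy above the separated molecules at ωB97M-V/def2-TZVP//B3LYP-D3(BJ)/def2-SVP in the gas phase proved 10.6 kcal/mol too low.

The count can also start at the complex of the two partners, and that zero yields a barrier of 30.8 kcal/mol in electronic energy above the complex of the two partners at ωB97M-V/def2-TZVP//B3LYP-D3(BJ)/def2-SVP in the gas phase. Counted from the complex of the two partners the barrier in electronic energy at B3LYP-D3(BJ)/def2-SVP in the gas phase is 6.6 kcal/mol higher than counted from the separated molecules. Keep basis-set superposition in mind: with a double-zeta basis, partners that sit close use each other's basis functions, so the complex and the saddle point both come out a few kcal/mol too low relative to the separated molecules.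

Next comes the level of theory: on the geometries optimised at B3LYP-D3(BJ)/def2-SVP, the saddle point's and those of the minima on both sides, the barrier in electronic energy above the separated molecules in the gas phase comes to 19.8 kcal/mol at B3LYP-D3(BJ)/def2-SVP, 25.4 kcal/mol at M06-2X/6-311+G(d,p), 20.0 kcal/mol at PBE0-D3(BJ)/def2-SVP, 28.5 kcal/mol at ωB97X-D/def2-TZVP and 26.6 kcal/mol at ωB97M-V/def2-TZVP. In the first comparison, set against B3LYP-D3(BJ)/def2-SVP, ωB97X-D/def2-TZVP//B3LYP-D3(BJ)/def2-SVP raises the barrier, counted from the separated molecules, by 8.7 kcal/mol; both barriers are in electronic energy in the gas phase. In the second, set against B3LYP-D3(BJ)/def2-SVP, M06-2X/6-311+G(d,p)//B3LYP-D3(BJ)/def2-SVP raises the barrier, counted from the separated molecules, by 5.6 kcal/mol; both barriers are in electronic energy in the gas phase. In the third, set against B3LYP-D3(BJ)/def2-SVP, PBE0-D3(BJ)/def2-SVP//B3LYP-D3(BJ)/def2-SVP moves the barrier, counted from the separated molecules, by 0.2 kcal/mol: the two values count as about the same; both barriers are in electronic energy in the gas phase.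

Solvent comes last. The barrier, counted from the separated molecules, moves by 0.4 kcal/mol on the way from the gas phase into a conductor-like polarizable continuum model of acetonitrile, at B3LYP-D3(BJ)/def2-SVP, in electronic energy: the two values count as about the same, and the barrier, counted from the separated molecules, moves by 0.8 kcal/mol on the way from the gas phase into the SMD (solvation model based on density) continuum model of acetonitrile, at B3LYP-D3(BJ)/def2-SVP, in electronic energy: the two values count as about the same. For the second solvent, the barrier, counted from the separated molecules, moves by 0.4 kcal/mol on the way from the gas phase into a conductor-like polarizable continuum model of toluene, at B3LYP-D3(BJ)/def2-SVP, in electronic energy: the two values count as about the same, and the barrier, counted from the separated molecules, moves by 0.8 kcal/mol on the way from the gas phase into the SMD (solvation model based on density) continuum model of toluene, at B3LYP-D3(BJ)/def2-SVP, in electronic energy: the two values count as about the same.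

The step comes with a -23.0 kcal/mol reaction energy in electronic energy between the minima at the two ends of the path at ωB97M-V/def2-TZVP//B3LYP-D3(BJ)/def2-SVP in the gas phase. It also has a -17.7 kcal/mol reaction energy in electronic energy between the minima at the two ends of the path at B3LYP-D3(BJ)/def2-SVP in the gas phase. The two sides show a -27.3 kcal/mol reaction energy in electronic energy between the separate, relaxed molecules of the two sides at ωB97M-V/def2-TZVP//B3LYP-D3(BJ)/def2-SVP in the gas phase. The blind forecast of -27.0 kcal/mol for the reaction energy in electronic energy between the separate, relaxed molecules of the two sides at ωB97M-V/def2-TZVP//B3LYP-D3(BJ)/def2-SVP in the gas phase proved 0.3 kcal/mol too high, which counts as a hit.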